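The bonds to make and break come straight off the board, `C[Si](C)(C)[C:2](=[O:8])[CH:3]=[C:1]=[O:5].FC(F)(F)[CH:7]=[O:9]>>C[Si](C)(C)[C:2]1=[CH:3][C:1](=[O:5])[O:9][C@H:7](C(F)(F)F)[O:8]1`: O8-C7 forms and C1-O9 forms. As drawn, nothing breaks outright. Around the two new bonds the drawing shifts the others: C7-O9 drops to a single bond, O8-C2 drops to a single bond, C3-C1 drops to a single bond, and C2-C3 rises to a double bond. What we end with is a six-membered ring, `C[Si](C)(C)C1=CC(=O)O[C@H](C(F)(F)F)O1`.

That drawing carries a trifluoromethyl group on C7. The second reaction on the board differs in this one group: its partner is `[CH2:7]=[O:9]`, with hydrogen on C7, and `C[Si](C)(C)[C:2](=[O:8])[CH:3]=[C:1]=[O:5]` is shared by both. C7 gets O8 as a new neighbour, so the varied group stands directly on an atom that gains a bond. What does this swap do to the barrier? Does it reach O8-C7 alone, or C1-O9 as well? And where does the step end in each case?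

We need a convention for the energies: unless something else is named, an energy here is an electronic energy at ωB97M-V/def2-TZVP on geometries from B3LYP-D3(BJ)/def2-SVP in the gas phase, and a barrier is counted from the separated molecules. In the calculation, going from the hydrogen member to the trifluoromethyl member lowers the barrier in electronic energy above the separated molecules at ωB97M-V/def2-TZVP//B3LYP-D3(BJ)/def2-SVP in the gas phase by 3.3 kcal/mol, from 1.7 kcal/mol to -1.6 kcal/mol.

Now we look at the two saddle points side by side, and for that we want bond orders as well as distances: bond orders are Wiberg bond orders in the IAO basis, at B3LYP-D3(BJ)/def2-SVP. The group stands on C7. We start from O8-C7. How long is this bond at each saddle point? O8-C7 at the transition state of the trifluoromethyl member, 2.00 Å, is shorter than that bond at the transition state of the hydrogen member, 2.19 Å. And how far has its bond order come? The share of its change in bond order that O8-C7 has made at the transition state of the hydrogen member, 16%, is smaller than that at the transition state of the trifluoromethyl member, 24%.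

Now we walk across to O9 and the other new bond, C1-O9. What is its length in each member? C1-O9 at the transition state of the hydrogen member, 2.24 Å, is longer than that bond at the transition state of the trifluoromethyl member, 2.20 Å. And its share of the change? The share of its change in bond order that C1-O9 has made at the transition state of the hydrogen member, 13%, and that at the transition state of the trifluoromethyl member, 14%, are about the same.

Next we look inside each member. Which of the two new bonds has come further in the hydrogen member? At the transition state of the hydrogen member, O8-C7 and C1-O9 are about equally far along. And in the trifluoromethyl member? O8-C7 has made 24% of its change in bond order at the transition state of the trifluoromethyl member, and C1-O9 has made 14% of its change in bond order. Does the calculation place these saddle points near the start of the path or near its end? The transition state is early in both members.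

Then the end of the step. What does each member have as its reaction energy? The reaction energy in electronic energy between the separate, relaxed molecules of the two sides at ωB97M-V/def2-TZVP//B3LYP-D3(BJ)/def2-SVP in the gas phase for the hydrogen member, -39.3 kcal/mol, is lower than that for the trifluoromethyl member, -38.0 kcal/mol. We can also write up a second pair of barriers for everyone to compare with the pair we began from: the barrier in electronic energy above the separated molecules at B3LYP-D3(BJ)/def2-SVP in the gas phase for the hydrogen member, -3.6 kcal/mol, is higher than that for the trifluoromethyl member, -7.8 kcal/mol.

Does the O8-C7 distance at the transition state go along with the barrier here?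

In this pair the lower barrier in electronic energy above the separated molecules at ωB97M-V/def2-TZVP//B3LYP-D3(BJ)/def2-SVP in the gas phase goes with the shorter O8-C7 distance at the transition state.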